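Methyl groups, ring hydrogens, bare ring nitrogens and fused rings flank the moving bond in the set of molecules treated here. The step, each time, is the passage of two joined aromatic rings through one plane. Every structure joins a fused core of a pyrimidine and a second ring to a benzene ring carrying one or more methyl groups, and the account of each begins with the atoms that flank the axis and the pairs that meet as the rings pass. The neural network potential OrbMol v2 gave both geometries and energies.

The first structure is `CCCCN(CC)c1nc(C)[n:2][c:7]2c1n[cH:3][n:6]2-[c:4]1[c:1]([CH3:8])cc(C)c[c:5]1C`, compound P, a purine core whose pyrimidine ring carries a methyl group and an amino nitrogen with a butyl and an ethyl group, while its imidazole ring holds the benzene ring through nitrogen. Around N6-C4 of compound P, C3 bears a hydrogen, C7 belongs to a fused ring, C1 bears a methyl group and C5 bears a methyl group. Going through the plane brings C7 of compound P past C1 and C3 past C5.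

The second structure is `CSc1nc2[nH]cc(Br)[c:12]2[c:13](-[c:15]2[cH:9]cc(C)c[c:11]2[CH3:14])[n:10]1`, compound Q, a fused pyrimidine and pyrrole core with a methylthio group on the pyrimidine ring and a bromine atom on the pyrrole ring, whose nitrogen carries a hydrogen. Of the four atoms beside the axis of compound Q, C12 belongs to a fused ring, N10 is bare, C11 bears a methyl group and C9 bears a hydrogen. In the flat form of compound Q C11 lines up with N10, and C9 with C12.

The third structure is `COc1c[cH:18][c:19](-[c:22]2[n:16]cnc3n(C(C4CC4)C4CC4)c(=O)c(C)[n:21][c:17]32)[c:23](C)c1`, compound R, in which a pyrimidine ring is fused to a pyrazinone ring bearing a methyl group and, on nitrogen, a carbon with a pair of cyclopropyl rings; its benzene ring also carries a methoxy group. Around C22-C19 of compound R, C23 bears a methyl group, C18 bears a hydrogen, C17 belongs to a fused ring and N16 is bare. Going through the plane brings C17 of compound R past C18 and N16 past C23.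

How do the barriers of these turns rank? The scale is gas-phase electronic energy, from the starting minimum. The computation shows a 5.8 kcal/mol barrier for compound R, alongside an 11.5 kcal/mol barrier for compound Q. The same scale assigns a barrier of 27.7 kcal/mol for compound P. A single starting conformer stands behind each barrier.

The geometries along each path come next. The twist about N6-C4 of compound P is about 80° before the turn, 7° at the saddle and about 75° after the turn. Where C7 of compound P passes C1, N2···H8 closes to 2.38 Å at the transition state. The twist of one ring against the other of compound Q goes from about 60° before the turn to 0° in the transition state and to about 60° after the turn. Where C11 of compound Q passes N10, the nearest approach is H14···N10 at 2.48 Å. The angle between the two ring planes of compound R is about 50° before the turn, 0° at the saddle and about 50° after the turn. Where C17 of compound R passes C18, the nearest approach is N21···H18 at 2.06 Å. The potential imitates ωB97M-V with def2-TZVPD.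

The energies of the end points complete the account. End minus start of compound P is 0.0 kcal/mol, too little to call one the lower. Each molecule has one computed saddle point here, and more may exist. The end of compound Q lies at 0.0 kcal/mol against the start, which counts as level. These molecules differ in more than the groups beside the axis. End minus start of compound R comes to 0.1 kcal/mol, and the two count as level. The barriers rise in the order compound R, compound Q, compound P.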